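Notes to self on a pair of four-centre shifts. What can be read off the drawings comes first. The hydroxy member is `[H]/N=[C:2](/N)[C:4](=C)[C:5](O)=[O:7]>>[H]/N=[C:2](/N)[O:7][C:5](O)=[C:4]=C` and the hydrogen member is `[H]/N=[C:2](/N)[C:4](=C)[CH:5]=[O:7]>>[H]/N=[C:2](/N)[O:7][CH:5]=[C:4]=C`. In both reactants C2 is the amidine carbon, bearing an imine nitrogen and an amino group, and it is bonded to C4. C4 also carries the exocyclic methylene and the carbonyl carbon C5, which is double-bonded to O7. Between reactant and product the C2-O7 bond forms and the C2-C4 bond breaks. The reacting atoms C2, C4, C5 and O7 make a ring of four at the saddle point. In the product C4 sits in the middle of an allene, and O7 links C5 to C2.

The one change is the group on C5, hydroxy or hydrogen. C5 gains and gives up no partner itself. It is bonded to both O7 and C4, each of which does, and it belongs to the four-membered ring.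

What would one expect without any numbers? The forecaster reasoned that a hydroxy group on the carbonyl carbon donates into the carbonyl and stabilises the reactant as a hydrogen cannot. It reasoned that this donation would be worth much less once O7 has become an ether-type oxygen and C5 an allene terminus. The stabilisation was therefore expected to be largely forfeited, and the forecaster concluded that the hydroxy member would have the greater barrier. The forecaster thought that the same donation would make the carbonyl less willing to swing its oxygen toward C2. As a counterweight, the forecaster judged that O7 of the acid might be a somewhat better partner for C2, but it thought that this effect would weigh less.

Now the energies, with the convention up front: what follows is electronic energy at B3LYP-D3/TZVP in the gas phase wherever nothing else is named, with each barrier counted from the reactant as the data set optimised it on its own. The energies are the RGD1 data set's own, at B3LYP-D3/TZVP; the set assigned each saddle point to its reaction with a trained classifier and reports no path followed from any of them at a DFT level; bond orders and charges are ours, at B3LYP-D3(BJ)/def2-SVP on the data set's geometries. For the pair, the calculation gives that the barrier in electronic energy at B3LYP-D3/TZVP in the gas phase (above the reactant as the data set optimised it on its own) of the hydroxy member lies 5.0 kcal/mol above that of the hydrogen member. On which member sits where: the blind forecast that the hydrogen member would have the lower barrier holds: the barrier in electronic energy at B3LYP-D3/TZVP in the gas phase (above the reactant as the data set optimised it on its own) for the hydroxy member, 85.0 kcal/mol, is higher than that for the hydrogen member, 80.0 kcal/mol. On the size of the gap: the blind forecast of 3.5 kcal/mol for the gap by which the hydrogen member would lie below the other, both barriers taken in electronic energy at B3LYP-D3/TZVP in the gas phase (above the reactant as the data set optimised it on its own), came out 1.5 kcal/mol too small, which counts as a hit.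

Next, the two saddle points side by side. For the bookkeeping, the charges are IAO charges and the bond orders are of Wiberg's kind, in the IAO basis, at B3LYP-D3(BJ)/def2-SVP on the data set's geometries. O7 is bonded to the varied carbon, and the bond to ask about here is C2-O7: C2-O7 at the transition state of the hydroxy member, 1.92 Å, is shorter than that bond at the transition state of the hydrogen member, 1.99 Å. Then C2-C4, the one that breaks: C2-C4 at the transition state of the hydroxy member, 2.38 Å, is longer than that bond at the transition state of the hydrogen member, 2.29 Å. Within each member, at the transition state of the hydroxy member, C2-O7 is less advanced than C2-C4, and at the transition state of the hydrogen member, C2-O7 is less advanced than C2-C4. On position, the calculation says that the transition state is central in both members.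

For the two sides of the step, the calculation gives that the reaction energy in electronic energy at B3LYP-D3/TZVP in the gas phase (between the molecules of the two sides, each as the data set optimised it on its own) for the hydroxy member, 42.9 kcal/mol, is higher than that for the hydrogen member, 27.5 kcal/mol.

Charges on the reacting atoms come next. On the oxygen, the charge on O7 at the transition state of the hydrogen member, -0.43 e, is more positive than that at the transition state of the hydroxy member, -0.48 e. The amidine carbon shows 0.40 e on C2 at the transition state of the hydroxy member, against 0.38 e on C2 at the transition state of the hydrogen member. For the carbon that C2 leaves, the charge on C4 at the transition state of the hydroxy member, -0.29 e, is more negative than that at the transition state of the hydrogen member, -0.22 e. Which charge on C4 goes with which barrier in this pair? In this pair the lower barrier in electronic energy at B3LYP-D3/TZVP in the gas phase goes with the less negative charge on C4 at the transition state.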